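A: In `COc1ccc([S@@:5](=O)[O:6][CH2:4][C:2](Cl)=[CH2:1])cc1>>COc1ccc([S:5](=O)([CH2:1][C:2](Cl)=[CH2:4])=[O:6])cc1`, what happens to the barrier when the 4-methoxyphenyl group on S5 gives way to a 4-nitrophenyl group, as in `C=C(Cl)CO[S@@](=O)c1ccc([N+](=O)[O-])cc1`?

B: Read the drawing with me. Where does that group sit relative to the bonds that change?

A: Directly on a reacting atom. S5 carries the varied group and is bonded to O6, and O6 is bonded to C4. C2 carries the chlorine. C1-S5 forms and C4-O6 breaks, while C1-C2 drops to a single bond, C2-C4 rises to a double bond and O6-S5 rises to a double bond. The reacting atoms form a ring of five atoms at the transition state.

B: Then three questions are open. How high is the barrier in each member, how far has each bond come at each transition state, and where does the step end?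

A: Barriers come first. The setting, unless another is named: electronic energy, ωB97M-V/def2-TZVP//B3LYP-D3(BJ)/def2-SVP, the gas phase, with a barrier measured from the reactant at its lowest located minimum. In the calculation, from the 4-nitrophenyl member to the 4-methoxyphenyl member the barrier in electronic energy above the reactant at its lowest located minimum at ωB97M-V/def2-TZVP//B3LYP-D3(BJ)/def2-SVP in the gas phase goes up by 1.3 kcal/mol, from 37.2 kcal/mol to 38.5 kcal/mol.

B: Now the transition states. The varied group stands on S5. The bond to ask about is therefore C1-S5, and then C4-O6. Which of the two has come further in each member?

A: Charges are IAO charges and bond orders are Wiberg bond orders in the IAO basis, at B3LYP-D3(BJ)/def2-SVP. For the methoxy partner, at the transition state of the 4-methoxyphenyl member, C4-O6 is further along than C1-S5. Turning to the nitro partner, C4-O6 is further along than C1-S5 at the transition state of the 4-nitrophenyl member.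

B: And where do these saddle points stand on the path? What about the charges on the reacting atoms and the evenness of the bond changes?

A: The transition state is central in both members. Across those measures, the two members are about the same in the mean share of their change in bond order that the two forming and breaking bonds have made, the charge on C1, the charge on C4, the charge on O6, the charge on S5 and the synchronicity, all at the transition state.

B: Where does the step end?

A: With `C=C(Cl)CS(=O)(=O)c1ccc(OC)cc1` and `C=C(Cl)CS(=O)(=O)c1ccc([N+](=O)[O-])cc1` as the products, the reaction energy in electronic energy between the reactant and the product, each at its lowest located minimum at ωB97M-V/def2-TZVP//B3LYP-D3(BJ)/def2-SVP in the gas phase for the 4-nitrophenyl member, -9.7 kcal/mol, and that for the 4-methoxyphenyl member, -10.5 kcal/mol, are about the same.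

B: And at the level of the geometries themselves?

A: The barrier in electronic energy above the reactant at its lowest located minimum at B3LYP-D3(BJ)/def2-SVP in the gas phase for the 4-methoxyphenyl member, 37.6 kcal/mol, is higher than that for the 4-nitrophenyl member, 36.3 kcal/mol.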